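`COC(=O)[C:10]1=[C:5](c2cccc(C#N)c2)[N:2](C)[C:8](=[O:4])[C:9]1=[O:3]`

Student: How high is the barrier for this step, and how much does the number differ from one level of theory to the next?

Tutor: Look at the bonds N2-C8 and C8-C9 in `COC(=O)[C:10]1=[C:5](c2cccc(C#N)c2)[N:2](C)[C:8](=[O:4])[C:9]1=[O:3]>>COC(=O)[C:10](/[C:5](c1cccc(C#N)c1)=[N:2]/C)=[C:9]=[O:3].[C-:8]#[O+:4]`: those two have to break, and none has to form. As drawn, from left to right, this step is a loss of carbon monoxide from a pyrrole-2,3-dione to an imidoylketene.

Let us read the drawing slowly. The reactant has a five-membered ring of N2, C5, C10, C9 and C8. N2 carries a methyl group, C5 a benzene ring with a cyano group, and C10 the methyl ester, while C8 and C9 each carry a carbonyl oxygen, O4 and O3. Cut the two bonds at C8, and that carbon leaves the ring with O4 as carbon monoxide. The remaining open chain runs N2, C5, C10, C9, O3. In that chain N2-C5 rises to a double bond, C10-C5 drops to a single bond, and C9-C10 rises to a double bond, which makes the ketene end, while in the carbon monoxide C8-O4 rises to a triple bond.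

All of that comes from the drawing alone. Three questions stay open. How high does the saddle point between the two sides stand? What is the reaction energy? How far do those numbers differ from level to level?

The saddle point and the minima on both sides were optimised at B3LYP-D3(BJ)/def2-SVP. Every other level here is a single point on those geometries: the structures stay as they are, and only the way the energy is worked out changes.

One convention before any number: unless something else is named, an energy here is an electronic energy at B3LYP-D3(BJ)/def2-SVP in the gas phase, and a barrier is counted from the reactant at its lowest located minimum. For the saddle point, the calculation arrives at a barrier of 44.9 kcal/mol in electronic energy above the reactant at its lowest located minimum at B3LYP-D3(BJ)/def2-SVP in the gas phase. Across the whole step it has a reaction energy in electronic energy between the separate, relaxed molecules of the two sides at B3LYP-D3(BJ)/def2-SVP in the gas phase that comes to 38.9 kcal/mol. Those two numbers are the reference for each shift from here on.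

Begin with the level whose name stands closest to the geometry's own. Its answer for the saddle point is a barrier of 43.2 kcal/mol in electronic energy above the reactant at its lowest located minimum at B3LYP/6-31G(d)//B3LYP-D3(BJ)/def2-SVP in the gas phase. Between the two sides it has a reaction energy in electronic energy between the separate, relaxed molecules of the two sides at B3LYP/6-31G(d)//B3LYP-D3(BJ)/def2-SVP in the gas phase that comes to 32.9 kcal/mol. Set against B3LYP-D3(BJ)/def2-SVP, B3LYP/6-31G(d)//B3LYP-D3(BJ)/def2-SVP lowers the barrier, counted from the reactant at its lowest located minimum, by 1.7 kcal/mol, both in electronic energy in the gas phase.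

Next take the level that shares its basis set with the geometry's own level. It returns a barrier of 51.2 kcal/mol in electronic energy above the reactant at its lowest located minimum at ωB97X-D/def2-SVP//B3LYP-D3(BJ)/def2-SVP in the gas phase. For the whole step it returns a reaction energy in electronic energy between the separate, relaxed molecules of the two sides at ωB97X-D/def2-SVP//B3LYP-D3(BJ)/def2-SVP in the gas phase that comes to 40.7 kcal/mol. Set against B3LYP-D3(BJ)/def2-SVP, ωB97X-D/def2-SVP//B3LYP-D3(BJ)/def2-SVP raises the barrier, counted from the reactant at its lowest located minimum, by 6.3 kcal/mol, both in electronic energy in the gas phase.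

Two levels remain, and they share one basis set. The first of them yields a barrier of 41.9 kcal/mol in electronic energy above the reactant at its lowest located minimum at M06-2X/def2-TZVP//B3LYP-D3(BJ)/def2-SVP in the gas phase. Its figure for the two sides is a reaction energy in electronic energy between the separate, relaxed molecules of the two sides at M06-2X/def2-TZVP//B3LYP-D3(BJ)/def2-SVP in the gas phase that comes to 28.1 kcal/mol. Set against B3LYP-D3(BJ)/def2-SVP, M06-2X/def2-TZVP//B3LYP-D3(BJ)/def2-SVP lowers the barrier, counted from the reactant at its lowest located minimum, by 3.0 kcal/mol, both in electronic energy in the gas phase.

The second of them yields a barrier of 41.9 kcal/mol in electronic energy above the reactant at its lowest located minimum at ωB97M-V/def2-TZVP//B3LYP-D3(BJ)/def2-SVP in the gas phase. Its figure for the two sides is a reaction energy in electronic energy between the separate, relaxed molecules of the two sides at ωB97M-V/def2-TZVP//B3LYP-D3(BJ)/def2-SVP in the gas phase that comes to 27.9 kcal/mol. Set against B3LYP-D3(BJ)/def2-SVP, ωB97M-V/def2-TZVP//B3LYP-D3(BJ)/def2-SVP lowers the barrier, counted from the reactant at its lowest located minimum, by 3.0 kcal/mol, both in electronic energy in the gas phase.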